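Bonds to make and break in `O=C(C(F)(F)F)[C:4]1=[CH:5][CH:10]=[CH:1][CH2:7][CH2:13]1.C[C:9]#[C:11]C>>O=C(C(F)(F)F)[c:4]1[cH:5][cH:10][cH:1][cH:7][cH:13]1.C/[CH:9]=[CH:11]\C`: H7-C9 and H13-C11 form, H7-C7 and C13-H13 break. As drawn, from left to right, this step is a transfer of two hydrogens from a cyclohexadiene to an alkyne, drawn as one step. The cyclohexadiene `O=C([C:4]1=[CH:5][CH:10]=[CH:1][CH2:7][CH2:13]1)C(F)(F)F` is a six-membered carbon ring that runs C4, C5, C10, C1, C7, C13 and closes through C13-C4. One of its double bonds joins C4 to C5, and the other is C10-C1. C7 and C13 are the two neighbouring methylene carbons of the ring, joined by the single bond C7-C13. H7 is one of the two hydrogens on C7, and H13 is one of the two hydrogens on C13. The second ring neighbour of C7 is C1, a double-bond carbon bearing one hydrogen. The second ring neighbour of C13 is C4, which bears no hydrogen and carries the trifluoroacetyl group, a ketone carbonyl joined to a trifluoromethyl group. In the alkyne `C[C:9]#[C:11]C`, a triple bond joins C9 and C11, and each of these carbons bears one methyl group and no hydrogen. New on the product side are the benzene ring of `O=C([c:4]1[cH:5][cH:10][cH:1][cH:7][cH:13]1)C(F)(F)F`, where C7 and C13 each bear one hydrogen, and the alkene `C/[CH:9]=[CH:11]\C`, where C9-C11 is a double bond, C9 bears the former H7, C11 bears the former H13, and the two methyl groups are drawn cis. Both barriers are electronic energies in the gas phase, counted from the separated molecules, on geometries from B3LYP-D3(BJ)/def2-SVP. At B3LYP-D3(BJ)/def2-SVP this step's barrier is 23.9 kcal/mol, at B3LYP-D3(BJ)/def2-TZVP 28.0 kcal/mol: a move by +4.1 kcal/mol. Computed alike, 46 steps of its class show a median move of +3.8 kcal/mol; eight of ten moves range from +3.4 kcal/mol to +4.2 kcal/mol: this step lies inside that span. What carries over to a next step computed alike is the barrier at B3LYP-D3(BJ)/def2-SVP plus the class's median, with an allowance of 0.4 kcal/mol, as an estimate of the barrier at B3LYP-D3(BJ)/def2-TZVP: of the steps counted, eight of ten or more bear that out. Before anything is added, this step's two barriers stand 4.1 kcal/mol apart; the class's median added gives a sum of 27.7 kcal/mol, 0.3 kcal/mol away: within the allowance. This step is one of the 46 steps counted. B3LYP-D3(BJ)/def2-TZVP puts this step's barrier too low: on the same geometries ωB97M-V/def2-TZVP gives 35.2 kcal/mol.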